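The bonds to be made and broken stand in this reaction, `C1N[CH2:4][C:5]1(C[CH:6]=[O:1])[OH:7]>>C1N[CH2:4][CH:6]([OH:1])C[C:5]1=[O:7]`: C6-C4 and O1-H7 have to be made, C4-C5 and O7-H7 have to be broken. A carbon-carbon bond forms, a hydrogen-oxygen bond forms, a carbon-carbon bond breaks, a hydrogen-oxygen bond breaks, a carbon-oxygen single bond becomes a double bond and a carbon-oxygen double bond becomes a single bond: this step and the other members of its class, steps that start from one molecule, taken from two public data sets and computed anew, share this pattern of bonds. The sorting looks at the changing bonds and at which of them share an atom, at nothing beyond in the molecule; the members hold up to 10 non-hydrogen atoms.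

The starting material, `[O:1]=[CH:6]C[C:5]1([OH:7])CN[CH2:4]1`, is an azetidine, a four-membered ring of one nitrogen and three carbons. C5 is the ring carbon that carries the hydroxyl group, O7-H7, and also a two-carbon side chain: a methylene and then the aldehyde carbon C6, double-bonded to O1 and bearing its own hydrogen. C4 is the ring methylene between C5 and the nitrogen, and the bond it gives up is a bond of the ring. Its new partner is the aldehyde carbon at the end of the side chain. C5-O7 rises to a double bond and C6-O1 drops to a single bond. At the saddle point the reacting atoms C4, C5, O7, H7, O1 and C6 form a ring of six atoms. The product, `[O:7]=[C:5]1CN[CH2:4][CH:6]([OH:1])C1`, is a six-membered ring with the nitrogen in it: C5 is now a ketone carbon, and C6 bears the new hydroxyl group, O1-H7, and one hydrogen.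

Barriers from the minimum at the reactant end of the path, in electronic energy, in the gas phase, on geometries optimised at B3LYP-D3(BJ)/def2-SVP. The barrier of this step: 53.3 kcal/mol at M06-2X/def2-TZVP; 54.2 kcal/mol at ωB97M-V/def2-TZVP; the move, +0.9 kcal/mol. In its class, 178 steps computed alike, the same change comes to +0.4 kcal/mol in the median and to between -0.5 kcal/mol and +2.2 kcal/mol in eight of ten: this step lies inside that span. The class's median move is small, +0.4 kcal/mol, so it is the allowance that counts; what carries over to a next step computed alike is the barrier at M06-2X/def2-TZVP plus the class's median, with an allowance of 1.8 kcal/mol, as an estimate of the barrier at ωB97M-V/def2-TZVP: in the class itself that held for eight of ten or more of the steps. Taken as it is, this step's barrier at M06-2X/def2-TZVP misses the one at ωB97M-V/def2-TZVP by 0.9 kcal/mol; with the median added it reads 53.7 kcal/mol and misses by 0.5 kcal/mol: within the allowance. The 178 steps counted include this step.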